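Student: What does it take for the azide on this ring to close up into a second ring?

Tutor: How close must the end of the azide chain come to the ring nitrogen, and what does that approach cost? Start with the drawing: `c1ccc(Cc2cnc[c:6]([N:2]=[N+:8]=[N-:1])[n:9]2)cc1>>c1ccc(Cc2cnc[c:6]3[n:2][n:8][n:1][n:9]23)cc1`. The step drawn here, read from left to right, is an azide-tetrazole ring closure. The reactant has a six-membered ring with two nitrogens in it, and a benzyl group hangs from that ring through its methylene carbon. The azide chain runs from C6 through N2 and N8 to N1, and C6 is bonded directly to N9. The product has a new five-membered ring with four nitrogens in it, fused to the old one. In the drawing, N9-N1 forms and nothing breaks.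

That leaves three things open. How long is the new contact at the transition state? What has happened along the chain by then? Do electrons leave N9 as it reaches for N1? For the answers, note that bond orders are Wiberg bond orders in the IAO basis and charges are IAO charges, at B3LYP-D3(BJ)/def2-SVP.

The optimised saddle point has an N9-N1 distance of 1.96 Å at the transition state, set against an N9-N1 distance of 1.35 Å at the product end of the path. Back at the saddle point, the calculation shows a bond order of 0.47 for N9-N1 at the transition state, and N9-N1 has covered 38% of the way to its product bond order. The transition state is early. Along the chain, the same structure has a bond order of 1.20 for C6-N2 at the transition state and a bond order of 2.07 for N8-N1. Along the path the bonds change in one stage.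

Now the electrons. N9 carries a charge of -0.31 e on N9 at the reactant end of the path and a charge of -0.17 e on N9 at the transition state. Its partner N1 carries a charge of -0.13 e on N1 at the reactant end of the path and a charge of -0.08 e on N1 at the transition state.

That leaves the cost, and here unless the sentence names something else, read every energy as free energy (low modes after Grimme, 1 M) at ωB97M-V/def2-TZVP on geometries from B3LYP-D3(BJ)/def2-SVP in the gas phase and every barrier as measured from the reactant at its lowest located minimum. Closing the ring takes a barrier of 20.7 kcal/mol above the reactant at its lowest located minimum, in free energy (low modes after Grimme, 1 M) at ωB97M-V/def2-TZVP//B3LYP-D3(BJ)/def2-SVP in the gas phase. The step ends with a reaction energy that comes to -2.0 kcal/mol between the reactant and the product, each at its lowest located minimum, in free energy (low modes after Grimme, 1 M) at ωB97M-V/def2-TZVP//B3LYP-D3(BJ)/def2-SVP in the gas phase.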